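Start with the drawn structures: `Cl[Si:4]Cl.C[SiH:5](C)c1cccc(C(F)(F)F)c1>>C[Si:5](C)(c1cccc(C(F)(F)F)c1)[SiH:4](Cl)Cl`. Si4 carries two chlorine atoms and nothing else. Si5 carries two methyl groups, H5 and a benzene ring with a trifluoromethyl group meta to the silicon. The step drawn here, read from left to right, is an insertion of a silylene into the Si-H bond of a hydrosilane. Partner A is `Cl[Si:4]Cl`, which bears Si4, and partner B is `C[SiH:5](C)c1cccc(C(F)(F)F)c1`, which bears Si5 and H5. Note to self: Si4 is the silicon of partner A, Si5 the silicon of partner B.

Two bonds have to form, Si4-Si5 and Si4-H5, and one has to break, Si5-H5. So H5 moves from one silicon to the other, and the two silicons end up joined. Open questions: do these changes run as one event along the path? How far has each bond come at the saddle point? Which partner gives up electrons? What does it cost to bend each partner into shape?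

On the path itself, along the path the bonds change in one stage. What does the saddle point look like, then? The optimised structure, with a single imaginary frequency of 337i cm-1, has Si4-Si5 at 2.45 Å and Si4-H5 at 1.66 Å and Si5-H5 at 1.78 Å at the transition state. And the ends of the path, for comparison? The reactant end has Si5-H5 at 1.55 Å at the reactant end of the path, and the product end has Si4-Si5 at 2.34 Å at the product end of the path and Si4-H5 at 1.49 Å.

Now, how far along is each bond? The bond orders are of Wiberg's kind, in the IAO basis and the charges are IAO charges, at B3LYP-D3(BJ)/def2-SVP. The saddle point carries a bond order of 0.57 for Si4-Si5 at the transition state, a bond order of 0.62 for Si4-H5 and a bond order of 0.30 for Si5-H5. The three forming and breaking bonds have made 56% of their change in bond order on average, with a synchronicity of 0.99 at the transition state. The saddle point is central.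

Then the electrons: which partner gives, which takes? Partner B has given up 0.19 e of charge at the transition state, and partner A has taken up 0.19 e of charge at the transition state. Which frontier pairing sits closer? Here the gap from the HOMO of partner B to the LUMO of partner A at B3LYP-D3(BJ)/def2-SVP, 4.4 eV, is smaller than the gap from the HOMO of partner A to the LUMO of partner B at B3LYP-D3(BJ)/def2-SVP, 6.3 eV.

Time for energies. Unless something else is named, barriers are counted from the separated molecules and given in electronic energy, in the gas phase, at ωB97M-V/def2-TZVP//B3LYP-D3(BJ)/def2-SVP. What does the bending cost each partner? Here the electronic distortion energy of partner A at B3LYP-D3(BJ)/def2-SVP in the gas phase, 0.7 kcal/mol, is smaller than that of partner B, 29.4 kcal/mol. Set against that stands an electronic interaction energy of -18.4 kcal/mol between the two distorted partners at the transition state at B3LYP-D3(BJ)/def2-SVP in the gas phase.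

How high is the step? The calculation gives a 12.8 kcal/mol barrier above the separated molecules, in electronic energy at ωB97M-V/def2-TZVP//B3LYP-D3(BJ)/def2-SVP in the gas phase. And where does the step end? It closes with a reaction energy that comes to -33.5 kcal/mol between the separate, relaxed molecules of the two sides, in electronic energy at ωB97M-V/def2-TZVP//B3LYP-D3(BJ)/def2-SVP in the gas phase.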